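`C[Se@@:8](=[O:6])[C:9](C)(C)[CH2:1]CC(F)F>>C[Se:8][OH:6].C[C:9](C)=[CH:1]CC(F)F`

`C[Se@:8](=[O:6])[C:9](C)(C)[CH2:1]CC1CC1>>C[Se:8][OH:6].C[C:9](C)=[CH:1]CC1CC1`

As drawn, from left to right, either reaction is a selenoxide syn elimination.

The one group that changes stands at the end of the carbon chain: the difluoromethyl member carries a difluoromethyl group there, and the cyclopropyl member carries a cyclopropyl group, a ring of three carbons. Each starting molecule is a selenoxide. Its selenium, Se8, holds a methyl group, the oxygen O6 and the carbon C9. C9 carries two methyl groups of its own and is bonded to the methylene carbon C1, which bears the hydrogen H1. In both reactions O6 takes H1: the H1-O6 bond forms, while the H1-C1 bond and the C9-Se8 bond break. C1-C9 rises to a double bond, and Se8-O6 drops to a single bond. A further methylene carbon sits on C1, and the changed group is bonded to that methylene. The group therefore sits on no atom that gains or loses a bond, and one carbon lies between it and C1. Each reaction gives two products. One is the same for both members: a small selenium molecule with its methyl group and O6 on Se8, and the former H1 now on O6. The other is an alkene with two methyl groups on C9, and on C1 the methylene that carries the changed group.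

No lower barrier is named where the two lie within 1.0 kcal/mol; the geometries come from B3LYP-D3(BJ)/def2-SVP for both kinds of energy, the harmonic frequencies from the same level; for either member a barrier is the height above the reactant at its lowest located minimum; the level B3LYP-D3(BJ)/def2-SVP and the gas phase apply to every barrier here; for the free energies every molecule counts as an ideal gas at 1 atm and 298.15 K.

In electronic energy the barrier is 17.1 kcal/mol for the difluoromethyl member and 15.8 kcal/mol for the cyclopropyl member; the cyclopropyl member's is the lower by 1.3 kcal/mol.

In free energy, the difluoromethyl member has a barrier of 12.4 kcal/mol and the cyclopropyl member one of 11.7 kcal/mol: the two lie 0.7 kcal/mol apart, too close to call.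

From electronic energy to free energy the difluoromethyl member's barrier moves by -4.7 kcal/mol and the cyclopropyl member's by -4.1 kcal/mol; with its sign, as the cyclopropyl member's barrier less the difluoromethyl member's, the gap reads -1.3 kcal/mol and then -0.7 kcal/mol: a move of 0.6 kcal/mol.

With 76 pairs of 74 reactions of this class counted, a barrier's move has a median size of 3.9 kcal/mol, a gap's move one of 0.4 kcal/mol, and eight of ten gaps move by no more than 0.9 kcal/mol; taken over the 50 pairs whose gap is called in electronic energy: the same order in free energy in 40, the other order in 1, too close to call in 9; this pair is among those counted.

Turning to a further pair of the class, the gap in free energy is estimated as the gap in electronic energy, plus or minus 0.9 kcal/mol in eight cases of ten; a single barrier is another matter: its median move, 3.9 kcal/mol, is at least twice the gap's, 0.4 kcal/mol; the 0.9 kcal/mol comes from the spread of the gaps' moves and says nothing of the error of the harmonic treatment.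

For this pair the gap's move is 0.6 kcal/mol: within the 0.9 kcal/mol that covers eight cases of ten; the order of the two is called in electronic energy and too close to call in free energy.

How often such an estimate holds was counted on some computed cases of the class; for further cases it may hold less often.

With the geometries unchanged, a better level, ωB97M-V/def2-TZVP, gives electronic barriers of 23.7 kcal/mol for the difluoromethyl member and 24.4 kcal/mol for the cyclopropyl member. By those values the two barriers are too close to rank. In free energy, by the same corrections as above, they become 19.0 kcal/mol for the difluoromethyl member and 20.3 kcal/mol for the cyclopropyl member, so there the difluoromethyl member has the lower barrier.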